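`COC(=O)[C:1]#[N+:8][N-:6]C.CO[C:3]#[CH:9]`

Which bonds have to be made and broken among C1, C3, N6 and C9 can be read from the drawing: `COC(=O)[C:1]#[N+:8][N-:6]C.CO[C:3]#[CH:9]>>COC(=O)[c:1]1[n:8][n:6](C)[cH:9][c:3]1OC`. The step drawn here, read from left to right, is a 1,3-dipolar cycloaddition of a nitrile imine to an alkyne.

Two molecules stand on the left. One is `C[N-:6][N+:8]#[C:1]C(=O)OC`, an open chain: C1 carries a methyl ester group and is triple-bonded to N8; N8 carries the positive formal charge and is joined to N6; N6 carries the negative formal charge and a methyl group. The other is `[CH:9]#[C:3]OC`, methoxyacetylene: C3 carries a methoxy group, and C9, at the far end of the triple bond, carries a hydrogen. One molecule stands on the right, the pyrazole `COC(=O)[c:1]1[n:8][n:6](C)[cH:9][c:3]1OC`. Two bonds form: C1-C3 joins the ester-bearing carbon to the methoxy-bearing carbon, and N6-C9 joins the methylated nitrogen to the hydrogen-bearing carbon. The new ring has five atoms: C1, N8, N6, C9 and C3. No bond breaks outright. C1-N8 and C3-C9, each drawn triple on the left, are ring bonds on the right. The product is drawn with neither formal charge.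

Electronic energies in the gas phase are used throughout; a reaction energy is the difference between the separate, relaxed molecules of the two sides; one set of geometries, optimised at B3LYP-D3(BJ)/def2-SVP, serves both levels. This step's reaction energy is -109.4 kcal/mol at B3LYP/def2-SVP and -115.7 kcal/mol at B3LYP-D3(BJ)/def2-SVP, a shift of -6.3 kcal/mol. For this class (384 counted steps), the shift has its median at -7.7 kcal/mol; -9.7 kcal/mol to -5.3 kcal/mol holds eight of ten; among those counted, this step lies inside that span. For a further step in this class, take 7.7 kcal/mol off its reaction energy at B3LYP/def2-SVP to estimate the one at B3LYP-D3(BJ)/def2-SVP; 2.4 kcal/mol is the margin, that span's farthest reach from its median; it is the shift's spread that the margin measures: how near either level comes to the true value is another matter. This step by the rule: -109.4 kcal/mol less 7.7 kcal/mol comes to -117.1 kcal/mol; the value computed at B3LYP-D3(BJ)/def2-SVP is -115.7 kcal/mol; the difference, 1.4 kcal/mol, is inside the margin.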